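Reacting atoms first, as drawn in `COC[C:9]#[N+:1][N-:4][C:8](c1ccccc1)=[O:3]>>COC[c:9]1[n:1][n:4][c:8](-c2ccccc2)[o:3]1`: C9 carries a methoxymethyl group through its methylene carbon, and O3 sits on C8, which also carries a phenyl ring. As drawn, from left to right, this step is a ring closure of an N-acyl nitrile imine to a 1,3,4-oxadiazole. Reactant, for my own reference: `COC[C:9]#[N+:1][N-:4][C:8](=[O:3])c1ccccc1` is an open chain with a formal plus charge on N1 and a formal minus charge on N4. C9 is triple-bonded to N1, N4 is single-bonded to the carbonyl carbon C8, and O3 is the carbonyl oxygen. C9 and O3 are the two ends of the unit that closes. Product: `COC[c:9]1[n:1][n:4][c:8](-c2ccccc2)[o:3]1` is a neutral five-membered ring of one oxygen, two adjacent nitrogens and two carbons, and it has no formal charges. The methoxymethyl group and the phenyl ring are its two substituents, one on each ring carbon. On the bond count, one new bond appears: C9-O3 forms, and no atom leaves its partner. Writing the ring with localised double bonds, C8-O3 drops to a single bond. N4-C8 rises to a double bond. C9-N1 drops to a double bond. O3 now has two carbon neighbours, C8 and C9. Each reaction energy is taken between the reactant and the product, each at its lowest located minimum; both levels are run on one set of geometries, from B3LYP-D3(BJ)/def2-SVP; all energies are electronic energies in the gas phase. From B3LYP/def2-SVP to B3LYP-D3(BJ)/def2-SVP this step's reaction energy goes from -30.6 kcal/mol to -30.7 kcal/mol, a shift of -0.1 kcal/mol. Over 134 counted steps of this class, the shift has a median of -0.9 kcal/mol, eight of ten from -1.0 kcal/mol to -0.5 kcal/mol; this step is among those counted and lies over that span. Given a further step of the class, take 0.9 kcal/mol off its reaction energy at B3LYP/def2-SVP to estimate the one at B3LYP-D3(BJ)/def2-SVP, usually to within 0.4 kcal/mol, that span's farthest reach from its median; the margin is on the shift between the two levels alone, not on how accurate either level is. For this step the rule yields -30.6 kcal/mol less 0.9 kcal/mol, that is -31.5 kcal/mol, against -30.7 kcal/mol at B3LYP-D3(BJ)/def2-SVP; the difference, 0.8 kcal/mol, is outside the margin.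

How often such an estimate holds was counted on some computed cases of the class; for further cases it may hold less often.

B3LYP-D3(BJ)/def2-SVP puts this step's reaction energy too high: on the same geometries ωB97M-V/def2-TZVP gives -40.5 kcal/mol.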